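In `O=C(C(F)(F)F)[C@H:2]1[CH:4]=[CH:9][CH2:8][N:7]=[N:6]1`, C2 bears one hydrogen and the trifluoroacetyl group, and its two ring neighbours are N6 and the alkene carbon C4. The carbonyl carbon of that group stands directly on C2 and carries the trifluoromethyl group, and this is the only substituent on the ring. At the other end of the nitrogen pair, N7 is bonded to C8, a methylene carbon, whose second ring neighbour is the alkene carbon C9. N6 and N7 share a double bond, and so do C4 and C9, each of which bears one hydrogen. Walking round from C2 through C4, C9, C8, N7 and N6 gives a six-membered ring with C2 as its one stereocentre. The change as drawn is `O=C(C(F)(F)F)[C@H:2]1[CH:4]=[CH:9][CH2:8][N:7]=[N:6]1>>O=C(C(F)(F)F)/[CH:2]=[CH:4]\[CH:9]=[CH2:8].[N:7]#[N:6]`. Read across the arrow, the nitrogen pair has left the carbon framework altogether. C2-N6 breaks and C8-N7 breaks. N7-N6 rises to a triple bond, and the two nitrogens leave as dinitrogen. The four ring carbons stay joined as an open chain, in the sequence C2, C4, C9, C8. Within that chain C2-C4 rises to a double bond, C9-C8 rises to a double bond, and C4-C9 drops to a single bond. Two bonds break, none forms, and the remaining four change only in order, all in the same step. C2 ends as an alkene carbon still bearing the trifluoroacetyl group, so the stereocentre is lost, and C8 ends as a methylene end. The open-chain product `[CH2:8]=[CH:9]/[CH:4]=[CH:2]\C(=O)C(F)(F)F` carries the trifluoroacetyl group and C9 cis across C2-C4. At the transition state, the carbonyl of the trifluoroacetyl group is s-cis to the forming C2-C4 double bond. What remains to ask is how high the saddle point of this step lies. No structure was relaxed in a solvent: each number there rests on single points at the gas-phase geometries and is set against the gas phase; energies are electronic, at B3LYP-D3(BJ)/def2-SVP, the barrier counted from the minimum at the reactant end of the path; 0.5 kcal/mol or less counts as about the same. For this step the calculation finds a barrier of 5.2 kcal/mol in the gas phase. With the conductor-like model, acetonitrile raises the barrier by 1.1 kcal/mol; toluene raises it by 0.6 kcal/mol. With SMD, acetonitrile raises the barrier by 1.9 kcal/mol; toluene raises it by 0.9 kcal/mol. Between the conductor-like model and SMD the barrier differs most for acetonitrile: by 0.8 kcal/mol, SMD's being the higher. By charge is meant the IAO charge. As drawn, the labelled atoms are the carbons C2, C4, C9 and C8 and the nitrogens N6 and N7, and at them C2-N6 and C8-N7 break, C2-C4 and C9-C8 rise to double bonds, C4-C9 drops to a single bond and N7-N6 rises to a triple bond. Signs aside, the labelled atoms bear about as much charge at the transition state as at the reactant end of the path: within 0.10 e. Take the 8,461 steps computed alike whose labelled atoms bear about as much charge, signs aside, at the transition state, within 0.10 e: in every 100 of them acetonitrile in the conductor-like model lowers the barrier in 54, leaves it about the same in 33 and raises it in 13; this step is among the 13 with the higher barrier; in SMD acetonitrile raises this step's barrier.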